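What sits at the reacting atoms? In the reactant `Fc1cccc(/[CH:7]=[CH:4]\[CH2:9][N:1]=[N+:6]=[N-:5])c1`, C9 carries the azide group through N1, and C7 carries a benzene ring with a fluorine meta to C7. The product is `Fc1cccc([C@@H:7]([N:5]=[N+:6]=[N-:1])[CH:4]=[CH2:9])c1`.

The step drawn here, read from left to right, is a [3,3]-sigmatropic shift of an allylic azide (Winstein rearrangement).

What is each molecule? The reactant is a chain of three carbons, C7, C4 and C9, with its double bond between C7 and C4. That double bond is drawn cis, with the ring and C9 on the same side. Its azide group runs from N1 through the central N6 to the terminal N5. The product is an isomer of the reactant and is also an azide, now a benzylic one. C7 bears the azide group through N5, with N1 as the terminal nitrogen, and C4 and C9 make up a vinyl group with C9 as its methylene end.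

Which bonds are new, and which are gone? N5-C7 forms and N1-C9 breaks. C4-C7 drops to a single bond, and C9-C4 rises to a double bond.

What does the drawing add at C7? In the reactant C7 is an alkene carbon bearing one hydrogen. In the product it is a stereocentre, drawn as one enantiomer.

Energies, geometries and harmonic frequencies alike come from B3LYP-D3(BJ)/def2-SVP, gas phase; throughout this class one molecule becomes another; both reaction energies are taken between the reactant and the product, each at its lowest located minimum, the reactant side's energy being taken off the product side's. The correction of this step is -0.8 kcal/mol: its reaction energy is 2.7 kcal/mol in electronic energy and 1.9 kcal/mol with zero-point energy.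

Every vibration keeps some energy even at absolute zero, its zero-point energy; as many molecules leave as entered, and what changes is how stiff the vibrations are. Leaving the class aside and counting all 14,077 computed steps in which one molecule becomes another, none larger than 26 non-hydrogen atoms, the median of the corrections is 0.0 kcal/mol and four in five fall between -0.9 kcal/mol and +1.8 kcal/mol; where no class is known, nothing is added to the electronic reaction energy; keep a margin of 1.8 kcal/mol.

The 108 steps counted for this class have their median correction at -0.5 kcal/mol, and four in five of the corrections lie between -0.9 kcal/mol and -0.3 kcal/mol; this step's own correction lies inside that range. The class's rule gives a further step's reaction energy with zero-point energy as its electronic reaction energy less 0.5 kcal/mol, give or take 0.4 kcal/mol (how far that range reaches from its median); what the margin covers is the correction's spread, not the error of a reaction energy.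

Worked on this step, the rule by the count of molecules keeps 2.7 kcal/mol; computed: 1.9 kcal/mol; 0.8 kcal/mol apart, inside the count's margin of 1.8 kcal/mol. Worked with the class's median, 2.7 kcal/mol less 0.5 kcal/mol comes to 2.2 kcal/mol, 0.3 kcal/mol from the computed 1.9 kcal/mol, inside the class's margin of 0.4 kcal/mol; here the class's rule comes nearer.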